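The forecaster could see the drawn structures, the list of bonds that change, and the method to be used. It could see no energy, no distance and no bond order. The starting material is `CS(=O)(=O)[CH-:1][N+:3](C)(C)[CH2:4][CH:5]=[CH2:9]`. The carbon C1 carries a formal negative charge and sits between the methylsulfonyl group and the quaternary nitrogen N3, which carries the formal positive charge. N3 also holds two methyl groups and an allyl group made of C4, C5 and C9. The product is `CS(=O)(=O)[C@H:1]([CH2:9][CH:5]=[CH2:4])[N:3](C)C`, a neutral amine. On the way there C9-C1 forms and C4-N3 breaks. The double bond of the allyl group is drawn between C5 and C9 at the start and between C5 and C4 at the end. The reacting atoms C1, N3, C4, C5 and C9 make a ring of five atoms at the transition state.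

From these drawings the forecaster reasoned that the sulfonyl group spreads out the negative charge on the ylide carbon, which should make that carbon a weaker nucleophile and push the barrier up. It also reasoned that the collapse of a charge-separated species to a neutral amine with a new carbon-carbon bond should release a lot of energy. That driving force and the five-membered cyclic arrangement were expected to keep the barrier within easy reach. The forecaster argued that a reaction with such a driving force should reach its saddle point early. It expected the carbon-nitrogen bond to be stretched but not yet cleaved, and it expected the new carbon-carbon contact to be still long. In the forecaster's view the sulfonyl group would keep charge on the ylide carbon, so that bond breaking should run in front of bond making.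

Now to the optimised geometry, starting with the bond that has to go. The ylide begins with a C4-N3 distance of 1.54 Å at the reactant end of the path, and the saddle point has a C4-N3 distance of 1.87 Å at the transition state. For this stretch, the forecast of 2.00 Å for C4-N3 was 0.13 Å too long, which counts as a hit. The other end of the allyl group is the next thing to look at. There the calculation finds a C9-C1 distance of 2.77 Å, on the way to a C9-C1 distance of 1.53 Å at the product end of the path. The blind forecast of 2.30 Å for C9-C1 at the transition state was 0.47 Å too short.

Distances tell only part of how far the bonds have come, and bond orders tell the rest. A word on definitions: charges are IAO charges and bond orders are Wiberg bond orders in the IAO basis, at B3LYP-D3(BJ)/def2-SVP. The saddle point shows a C4-N3 bond order of 0.56 at the transition state and a C9-C1 bond order of 0.17. Put as progress, C4-N3 has covered 37% of the way to its product bond order, and C9-C1 has covered 17% of the way to its product bond order. As an average, the two forming and breaking bonds have made 27% of their change in bond order on average. On where the saddle point lies along the path, the blind forecast that the transition state would be early holds: the saddle point is early.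

What remains is the height of the climb. The convention for the energies is this: barriers are counted from the minimum at the reactant end of the path; unless something else is named they are given in electronic energy, in the gas phase, at ωB97M-V/def2-TZVP//B3LYP-D3(BJ)/def2-SVP. The rearrangement comes out with a reaction energy in electronic energy between the minima at the two ends of the path at ωB97M-V/def2-TZVP//B3LYP-D3(BJ)/def2-SVP in the gas phase that comes to -46.2 kcal/mol. The choice of functional matters for the climb: one hybrid functional yields a barrier in electronic energy above the minimum at the reactant end of the path at B3LYP-D3(BJ)/def2-TZVP//B3LYP-D3(BJ)/def2-SVP in the gas phase that comes to 5.7 kcal/mol. A range-separated functional yields a barrier in electronic energy above the minimum at the reactant end of the path at ωB97X-D/6-311+G(d,p)//B3LYP-D3(BJ)/def2-SVP in the gas phase that comes to 11.3 kcal/mol. The reference method has a barrier in electronic energy above the minimum at the reactant end of the path at ωB97M-V/def2-TZVP//B3LYP-D3(BJ)/def2-SVP in the gas phase that comes to 11.5 kcal/mol. Against that value, the blind forecast of 20.0 kcal/mol for the barrier in electronic energy above the minimum at the reactant end of the path at ωB97M-V/def2-TZVP//B3LYP-D3(BJ)/def2-SVP in the gas phase was 8.5 kcal/mol too high.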